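In `COC[C:1]1([N+:6](=[O:2])[O-:7])CCC[CH2:3]1` the ring is a five-membered carbocycle. C1, a ring carbon, carries the nitro group through N6 and, as its other substituent, a methoxymethyl group; it bears no hydrogen. Its ring neighbour C3 carries H3 and a second hydrogen, with no other group on it. Of the two nitro oxygens, O7 is drawn with the negative charge and O2 with a double bond to N6, the nitrogen that bears the positive charge.

The reaction as drawn is `COC[C:1]1([N+:6](=[O:2])[O-:7])CCC[CH2:3]1>>COC[C:1]1=[CH:3]CCC1.[N:6](=[O:2])[OH:7]`. As drawn, from left to right, this step is a five-centre loss of nitrous acid from a nitroalkane. One bond forms, H3-O7, and two break, H3-C3 and C1-N6. C3-C1 rises to a double bond. The five-membered ring survives in `COC[C:1]1=[CH:3]CCC1`, with the methoxymethyl group still on C1, and N6, O2, O7 and H3 leave as `O=NO`.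

How high does the saddle point between these structures lie? And how far does that number differ from one level of theory to another? The saddle point and the minima on both sides were optimised at B3LYP-D3(BJ)/def2-SVP in the gas phase; every other level is a single point on those geometries. Unless the sentence names something else, read every energy as electronic energy at B3LYP-D3(BJ)/def2-SVP in the gas phase and every barrier as measured from the reactant at its lowest located minimum.

In the calculation, the step at the geometry's own level carries a 40.9 kcal/mol barrier at B3LYP-D3(BJ)/def2-SVP in the gas phase, in electronic energy, above the reactant at its lowest located minimum. The step as a whole comes with a 26.8 kcal/mol reaction energy at B3LYP-D3(BJ)/def2-SVP in the gas phase, in electronic energy, between the separate, relaxed molecules of the two sides.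

The next two levels share one functional and differ in basis set. The first of them assigns the step a 42.3 kcal/mol barrier at B3LYP/6-31G(d)//B3LYP-D3(BJ)/def2-SVP in the gas phase, in electronic energy, above the reactant at its lowest located minimum. For the step as a whole it yields a 20.3 kcal/mol reaction energy at B3LYP/6-31G(d)//B3LYP-D3(BJ)/def2-SVP in the gas phase, in electronic energy, between the separate, relaxed molecules of the two sides. Set against B3LYP-D3(BJ)/def2-SVP, B3LYP/6-31G(d)//B3LYP-D3(BJ)/def2-SVP raises the barrier, counted from the reactant at its lowest located minimum, by 1.4 kcal/mol; both barriers are in electronic energy in the gas phase.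

The second of the pair assigns the step a 40.5 kcal/mol barrier at B3LYP/def2-SVP//B3LYP-D3(BJ)/def2-SVP in the gas phase, in electronic energy, above the reactant at its lowest located minimum. Its value for the step as a whole is a 20.6 kcal/mol reaction energy at B3LYP/def2-SVP//B3LYP-D3(BJ)/def2-SVP in the gas phase, in electronic energy, between the separate, relaxed molecules of the two sides. Set against B3LYP-D3(BJ)/def2-SVP, B3LYP/def2-SVP//B3LYP-D3(BJ)/def2-SVP moves the barrier, counted from the reactant at its lowest located minimum, by 0.4 kcal/mol: the two values count as about the same; both barriers are in electronic energy in the gas phase.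

The three remaining levels share one basis set and differ in functional, so they can be taken one after another. The first of the three assigns the step a 45.4 kcal/mol barrier at M06-2X/def2-TZVP//B3LYP-D3(BJ)/def2-SVP in the gas phase, in electronic energy, above the reactant at its lowest located minimum. The two sides of the reaction stand apart by a 22.0 kcal/mol reaction energy at M06-2X/def2-TZVP//B3LYP-D3(BJ)/def2-SVP in the gas phase, in electronic energy, between the separate, relaxed molecules of the two sides. Set against B3LYP-D3(BJ)/def2-SVP, M06-2X/def2-TZVP//B3LYP-D3(BJ)/def2-SVP raises the barrier, counted from the reactant at its lowest located minimum, by 4.5 kcal/mol; both barriers are in electronic energy in the gas phase.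

Next comes a 43.9 kcal/mol barrier at ωB97M-V/def2-TZVP//B3LYP-D3(BJ)/def2-SVP in the gas phase, in electronic energy, above the reactant at its lowest located minimum. Beside it stands a 21.6 kcal/mol reaction energy at ωB97M-V/def2-TZVP//B3LYP-D3(BJ)/def2-SVP in the gas phase, in electronic energy, between the separate, relaxed molecules of the two sides. Set against B3LYP-D3(BJ)/def2-SVP, ωB97M-V/def2-TZVP//B3LYP-D3(BJ)/def2-SVP raises the barrier, counted from the reactant at its lowest located minimum, by 3.0 kcal/mol; both barriers are in electronic energy in the gas phase.

The last of the three assigns the step a 43.8 kcal/mol barrier at ωB97X-D/def2-TZVP//B3LYP-D3(BJ)/def2-SVP in the gas phase, in electronic energy, above the reactant at its lowest located minimum. For the step as a whole the calculation arrives at a 22.5 kcal/mol reaction energy at ωB97X-D/def2-TZVP//B3LYP-D3(BJ)/def2-SVP in the gas phase, in electronic energy, between the separate, relaxed molecules of the two sides. Set against B3LYP-D3(BJ)/def2-SVP, ωB97X-D/def2-TZVP//B3LYP-D3(BJ)/def2-SVP raises the barrier, counted from the reactant at its lowest located minimum, by 2.9 kcal/mol; both barriers are in electronic energy in the gas phase.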